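A: Seeing `C#Cc1ccco1` and `C1=C=COC=CC=1`, the forecaster thought at once of a ring expansion. A five-membered ring with an ethynyl group becomes a seven-membered ring that carries cumulated double bonds.

B: Which bonds carry that, as drawn?

A: The labelled reaction is `c1c[o:1][c:6]([C:9]#[CH:5])c1>>C1=C[O:1][CH:5]=[C:9]=[C:6]=C1`. C5-O1 forms. C6-O1 breaks. The oxygen leaves the ring carbon and goes to the terminal carbon of the alkyne, so C9 lies between the old anchor and the new one.

B: And the ring of reacting atoms?

A: Four atoms: O1, C6, C9 and C5. The forecaster pictured the oxygen bridging C5 and C6 with C9 at the opposite corner.

B: How did the barrier guess come about?

A: The forecaster reasoned that cutting the ring's carbon-oxygen bond would cost a strong bond plus the stabilisation of the delocalised ring. It thought that the product ring could recover little of this. It also expected the alkyne to bend at C5 and C9 to let O1 reach C5, which should add to the cost. The forecaster concluded that the climb would be a costly one.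

B: What of the place of the saddle point along the path?

A: The forecaster argued that a step so costly in energy should have a late transition state. It expected the new bond to be fairly short there and the old one to be considerably stretched.

B: Then the geometry comes next. Where does the old bond start?

A: The optimised reactant has C6-O1 measuring 1.37 Å at the reactant end of the path. At the saddle point the calculation finds C6-O1 measuring 2.97 Å at the transition state.

B: How does that sit with the forecast?

A: For this distance, the forecast of 1.85 Å for C6-O1 was 1.12 Å too short.

B: And the new bond?

A: The same structure shows C5-O1 measuring 2.12 Å, and the path ends with C5-O1 measuring 1.38 Å at the product end of the path. The blind forecast of 1.70 Å for C5-O1 at the transition state was 0.42 Å too short.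

B: Which of the two moves in the imaginary mode?

A: The saddle point has a single imaginary frequency of 343i cm-1. In that mode C5-O1 makes up 95% of the stretching of the two forming and breaking bonds in the imaginary mode, while C6-O1 makes up 5% of the stretching of the two forming and breaking bonds in the imaginary mode.

B: Lengths are one measure. What do the bond orders say?

A: A word on definitions: the bond orders are of Wiberg's kind, in the IAO basis and the charges are IAO charges, at B3LYP-D3(BJ)/def2-SVP. The oxygen's two contacts appear as C5-O1 with a bond order of 0.29 at the transition state and C6-O1 with a bond order of 0.13.

B: And the carbon chain between them?

A: It has C5-C9 with a bond order of 2.24 and C9-C6 with a bond order of 1.63.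

B: How far along are the two bonds to oxygen?

A: C6-O1 has covered 92% of the way to its product bond order, and C5-O1 has covered 26% of the way to its product bond order. The two forming and breaking bonds have made 59% of their change in bond order on average, with a synchronicity of 0.44 at the transition state.

B: What does this say about where the saddle point lies?

A: On the position along the path, the blind forecast that the transition state would be late does not hold: this is a central transition state.

B: Does the oxygen's charge change on the way?

A: The charges go from -0.22 e on O1 at the reactant end of the path to -0.41 e on O1 at the transition state.

B: Now the energies. Under which convention?

A: Throughout, barriers are counted from the minimum at the reactant end of the path; unless something else is named they are given in electronic energy, in the gas phase, at ωB97M-V/def2-TZVP//B3LYP-D3(BJ)/def2-SVP. The two ends of the path are separated by a reaction energy in electronic energy between the minima at the two ends of the path at ωB97M-V/def2-TZVP//B3LYP-D3(BJ)/def2-SVP in the gas phase that comes to 64.5 kcal/mol.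

B: And how high is the climb?

A: The computed path has a barrier in electronic energy above the minimum at the reactant end of the path at ωB97M-V/def2-TZVP//B3LYP-D3(BJ)/def2-SVP in the gas phase that comes to 92.1 kcal/mol.

B: The verdict?

A: Against this height, the blind forecast of 56.0 kcal/mol for the barrier in electronic energy above the minimum at the reactant end of the path at ωB97M-V/def2-TZVP//B3LYP-D3(BJ)/def2-SVP in the gas phase was 36.1 kcal/mol too low.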